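Look at the groups around the reacting atoms in `Clc1cccc(-c2ccc[n:4][c:9]2[N:2]=[N+:5]=[N-:1])c1>>Clc1cccc(-c2ccc[n:4]3[n:1][n:5][n:2][c:9]23)c1`. The molecule on the left is a pyridine with two neighbouring substituents. Its six-membered ring holds one nitrogen and five carbons. C9 carries the azide chain and stands between N4 and the ring carbon that bears the aryl group. That aryl group is a phenyl ring with a chlorine meta to the link between the two rings. N4 carries no substituent, and its other ring neighbour is a carbon with a hydrogen on it. That carbon and the two further ring carbons beyond it each bear one hydrogen. In the azide chain, N2 is attached to C9, N5 stands in the middle with a formal plus charge, and N1 is the terminal atom with a formal minus charge. N2 has no formal charge, and the molecule is neutral overall.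

The step drawn here, read from left to right, is an azide-tetrazole ring closure.

Nothing enters and nothing leaves, and the two sides of the arrow are isomers. The two atoms that meet are N1, at the end of the azide chain, and N4, in the pyridine ring. N4-N1 forms, and this one new bond closes a ring. Going round that ring in the structure on the right, the atoms run N4, N1, N5, N2, C9 and back to N4. The new ring is five-membered, with four nitrogens and one carbon. It shares N4 and C9 with the pyridine ring. N4 is now bonded to three atoms: C9, N1 and its ring carbon. No bond breaks in this step. C9-N2, drawn as a single bond on the left, gains double-bond character. The formal charges on N5 and N1 are gone from the drawing on the right. The aryl group stays on its carbon next to C9, and the chlorine stays on the phenyl ring.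

At B3LYP-D3(BJ)/def2-SVP in the gas phase: electronic energies, counted from the minimum at the reactant end of the path; a bond's progress is the share made of its change in Wiberg bond order between the path's two ends. The step has a barrier of 19.5 kcal/mol and a reaction energy of -1.3 kcal/mol. The saddle point in numbers: N4-N1 2.01 Å (bond order 0.42). 34%: so far the forming bond has come at the saddle point; over 382 steps of the class, computed alike, the median is 36%, and the middle eight tenths run from 23% to 39%: this step lies inside that span. Halved at the median of their reaction energies, +0.9 kcal/mol, these steps show a median of 25% at the saddle points of the half with the lower reaction energies and of 38% in the other half: in this class the bonds have come less far at the saddle points of the steps with the lower reaction energies; this step is of the half with the lower reaction energies. Three classes computed alike, in the order of their median reaction energies, each with that median and with the median of how far the bonds have come at its saddle points: a 1,3-dipolar cycloaddition of a nitrone to an alkyne, 223 steps: -43.3 kcal/mol, 31%; a hetero-Diels-Alder reaction of a diene with a heterodienophile, 614 steps: -15.4 kcal/mol, 43%; this step's class, 382 steps: +0.9 kcal/mol, 36%. Within 13 points of the median of this step's class: there lie eight of ten or more of its steps, and so much a next step of the class has to allow for; less far the lower that next step's reaction energy. At the more reliable ωB97M-V/def2-TZVP the median reaction energy for this step's class would be about -5 kcal/mol in place of +0.9 kcal/mol, so over half of the steps counted for it are downhill, not uphill.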